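How far apart are the two barriers computed for this step, does the step go with its class, and what should I allow for on a next one?

Start with the drawing and with the groups at the reacting atoms: `CN[C:2](N)=[N+:1]=[CH-:7].C[CH3:3]>>CN[CH:2](N)/[N:1]=[CH:7]\[CH2:3]C`. Sorted by what happens to the bonds, this step stands with steps that start from two molecules, from a public data set, recomputed alike, in which likewise a carbon-carbon bond forms, a carbon-hydrogen bond forms, a carbon-hydrogen bond breaks and a carbon-nitrogen double bond becomes a single bond. The sorting looks at the changing bonds and at which of them share an atom, at nothing beyond in the molecules; the members hold up to 10 non-hydrogen atoms.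

One molecule holds a chain of three heavy atoms, C2, N1 and C7, joined by two double bonds. C2, at one end, bears an amino group and a methylamino group. N1, in the middle, carries a formal positive charge. C7, at the other end, carries a formal negative charge and one hydrogen. The other molecule is ethane. C3 is one of its carbons, and it bears H3, two other hydrogens and a methyl group.

Two bonds form and one breaks. C3-H3 breaks, and its two atoms end up at the two ends of the chain: C2-H3 forms at one end and C3-C7 forms at the other. C2-N1 drops to a single bond. The product is neutral as drawn. Its C7 now bears an ethyl group, and its C2 now bears the former H3 and three nitrogens.

The geometries come from B3LYP-D3(BJ)/def2-SVP; the barriers, electronic energies in the gas phase, count from the separated molecules. -5.1 kcal/mol: by so much this step's barrier moves from B3LYP/def2-SVP, 47.2 kcal/mol, to B3LYP-D3(BJ)/def2-SVP, 42.1 kcal/mol. Over 78 steps of the class, computed alike, that change has a median of -5.6 kcal/mol; its middle eight tenths run from -7.5 kcal/mol to -4.2 kcal/mol: this step lies inside that span. What carries over to a next step computed alike is the barrier at B3LYP/def2-SVP plus the class's median, with an allowance of 1.9 kcal/mol, as an estimate of the barrier at B3LYP-D3(BJ)/def2-SVP: of the steps counted, eight of ten or more bear that out. If nothing is added, this step's barrier at B3LYP/def2-SVP is 5.1 kcal/mol off the one at B3LYP-D3(BJ)/def2-SVP; the class's median added gives a sum of 41.6 kcal/mol, 0.5 kcal/mol away: within the allowance. The 78 steps counted include this step.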